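`C[C:9](C)=[C:8](N)[C:5](=[O:4])[NH:6]O`

Both reactions share one skeleton and one set of bond changes. A carbon-carbon double bond, C8-C9, carries two methyl groups on C9 and an amino group on C8, and C8 is joined to the carbonyl carbon C5, which bears O4 and the amide nitrogen N6. In each case N6 leaves C5 and ends on C9: N6-C9 forms, N6-C5 breaks, C8-C9 drops to a single bond, and C5-C8 rises to a double bond, which leaves a ketene unit running from C8 through C5 to O4. The reacting atoms N6, C5, C8 and C9 form a ring of four atoms at the transition state.

The one difference is the group on N6. In the hydroxy member, `C[C:9](C)=[C:8](N)[C:5](=[O:4])[NH:6]O>>C[C:9](C)([C:8](N)=[C:5]=[O:4])[NH:6]O`, N6 carries a hydroxy group; in the hydrogen member, `C[C:9](C)=[C:8](N)[C:5](=[O:4])[NH2:6]>>C[C:9](C)([C:8](N)=[C:5]=[O:4])[NH2:6]`, a hydrogen stands in its place. The changed group therefore sits directly on the migrating atom, the one atom that belongs to both the forming and the breaking bond. How high is the barrier in each member? What charge does N6 carry while it is passed from C5 to C9? Where does each step end?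

For the energies, barriers are counted from the minimum at the reactant end of the path; unless something else is named they are given in electronic energy, in the gas phase, at ωB97M-V/def2-TZVP//B3LYP-D3(BJ)/def2-SVP. The calculation gives the effect of the exchange directly: from the hydrogen member to the hydroxy member the barrier in electronic energy above the minimum at the reactant end of the path at ωB97M-V/def2-TZVP//B3LYP-D3(BJ)/def2-SVP in the gas phase goes down by 10.6 kcal/mol, from 61.6 kcal/mol to 51.0 kcal/mol.

The transition states come next, and here the charges are IAO charges and the bond orders are of Wiberg's kind, in the IAO basis, at B3LYP-D3(BJ)/def2-SVP. N6 bears the varied group and is the atom to ask about at the outset. The calculation finds that the charge on N6 at the transition state of the hydroxy member, -0.07 e, is more positive than that at the transition state of the hydrogen member, -0.41 e. The two carbon atoms between which N6 travels are one bond removed from the hydroxy group. For the carbon that receives N6, the charge on C9 at the transition state of the hydroxy member, 0.17 e, is more negative than that at the transition state of the hydrogen member, 0.20 e. For the carbonyl carbon that gives N6 up, the charge on C5 at the transition state of the hydrogen member, 0.33 e, is more positive than that at the transition state of the hydroxy member, 0.30 e.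

How far have the two bonds to N6 come? According to the calculation, the mean share of their change in bond order that the two forming and breaking bonds have made at the transition state of the hydrogen member, 42%, and that at the transition state of the hydroxy member, 41%, are about the same. Within the hydroxy member, N6-C9 is further along than N6-C5 at the transition state of the hydroxy member. How evenly do the bonds change? The calculation gives a synchronicity of 0.73 at the transition state of the hydroxy member and a synchronicity of 0.78 at the transition state of the hydrogen member. As for the place of the saddle point along the path, the transition state is central in both members.

The remaining question concerns the ketene end of the path, where the calculation finds that the reaction energy in electronic energy between the minima at the two ends of the path at ωB97M-V/def2-TZVP//B3LYP-D3(BJ)/def2-SVP in the gas phase for the hydrogen member, 29.3 kcal/mol, is higher than that for the hydroxy member, 25.0 kcal/mol.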